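Exam question: how high is the barrier of this step, and what does that word stand for when one saddle point can be quoted as several numbers? The step as drawn is `c1csc([C:8]#[N+:7][O-:3])c1.C1CC1[CH:1]=[CH2:6]>>c1csc([C:8]2=[N:7][O:3][CH2:6][C@@H:1]2C2CC2)c1`. On the left, C8 carries a thiophene ring, joined through the ring carbon next to sulfur, and is triply bonded to N7. N7 bears a formal positive charge and is bonded to O3, which bears a formal negative charge. In the partner, C1 carries a cyclopropyl group and C6 is a methylene end. Two bonds form, C8-C1 and O3-C6. C1-C6 drops to a single bond and C8-N7 drops to a double bond, so C8, N7, O3, C6 and C1 close a five-membered ring.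

The step drawn here, read from left to right, is a 1,3-dipolar cycloaddition of a nitrile oxide to an alkene.

How high does the saddle point lie, and how does the figure respond to the kind of energy, the level and the medium? The setting, unless another is named: electronic energy, ωB97M-V/def2-TZVP//B3LYP-D3(BJ)/def2-SVP, the gas phase, with a barrier measured from the separated molecules. The calculation finds a barrier that comes to 14.4 kcal/mol above the separated molecules, in electronic energy at ωB97M-V/def2-TZVP//B3LYP-D3(BJ)/def2-SVP in the gas phase.

Now the kinds of energy, one after the other. Zero-point energy enters with a barrier that comes to 15.2 kcal/mol above the separated molecules, in electronic energy with zero-point energy at ωB97M-V/def2-TZVP//B3LYP-D3(BJ)/def2-SVP in the gas phase. At the level of the geometry, the barrier, counted from the separated molecules, moves by 0.8 kcal/mol when electronic energy with zero-point energy takes the place of electronic energy at B3LYP-D3(BJ)/def2-SVP in the gas phase: the two values count as about the same. The enthalpy of activation is the enthalpy difference between the saddle point and the separated molecules, with zero-point and thermal terms included in both. Next comes a barrier that comes to 14.7 kcal/mol above the separated molecules, in enthalpy at ωB97M-V/def2-TZVP//B3LYP-D3(BJ)/def2-SVP in the gas phase. For the same pair of kinds, the barrier, counted from the separated molecules, moves by 0.3 kcal/mol when enthalpy takes the place of electronic energy at B3LYP-D3(BJ)/def2-SVP in the gas phase: the two values count as about the same.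

Free energy is the next kind, and here the calculation has a barrier that comes to 27.9 kcal/mol above the separated molecules, in free energy (harmonic, 1 atm) at ωB97M-V/def2-TZVP//B3LYP-D3(BJ)/def2-SVP in the gas phase. At the level of the geometry, the barrier, counted from the separated molecules, rises by 13.5 kcal/mol when free energy (harmonic, 1 atm) takes the place of electronic energy at B3LYP-D3(BJ)/def2-SVP in the gas phase. The treatment of low modes comes after that, with a barrier that comes to 28.7 kcal/mol above the separated molecules, in free energy (low modes after Grimme, 1 atm) at ωB97M-V/def2-TZVP//B3LYP-D3(BJ)/def2-SVP in the gas phase. The other standard state then brings a barrier that comes to 26.8 kcal/mol above the separated molecules, in free energy (low modes after Grimme, 1 M) at ωB97M-V/def2-TZVP//B3LYP-D3(BJ)/def2-SVP in the gas phase. With the harmonic treatment, that standard state gives a barrier that comes to 26.0 kcal/mol above the separated molecules, in free energy (harmonic, 1 M) at ωB97M-V/def2-TZVP//B3LYP-D3(BJ)/def2-SVP in the gas phase.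

What happens when the geometries stay and the level changes? One set of structures, the saddle point and the minima on both sides as optimised at B3LYP-D3(BJ)/def2-SVP, gives a barrier in electronic energy above the separated molecules in the gas phase of 10.5 kcal/mol at B3LYP-D3(BJ)/def2-SVP, 17.7 kcal/mol at B3LYP/6-31G(d), 15.3 kcal/mol at M06-2X/6-311+G(d,p), 14.0 kcal/mol at ωB97X-D/def2-SVP and 14.4 kcal/mol at ωB97M-V/def2-TZVP. Set against the geometry's own level, from B3LYP-D3(BJ)/def2-SVP to B3LYP/6-31G(d)//B3LYP-D3(BJ)/def2-SVP the barrier, counted from the separated molecules, rises by 7.2 kcal/mol; both barriers are in electronic energy in the gas phase. In the same comparison, from B3LYP-D3(BJ)/def2-SVP to M06-2X/6-311+G(d,p)//B3LYP-D3(BJ)/def2-SVP the barrier, counted from the separated molecules, rises by 4.8 kcal/mol; both barriers are in electronic energy in the gas phase. Likewise, from B3LYP-D3(BJ)/def2-SVP to ωB97X-D/def2-SVP//B3LYP-D3(BJ)/def2-SVP the barrier, counted from the separated molecules, rises by 3.5 kcal/mol; both barriers are in electronic energy in the gas phase.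

The medium is the last thing varied. For the polar solvent, going from the gas phase to a conductor-like polarizable continuum model of acetonitrile at B3LYP-D3(BJ)/def2-SVP, in electronic energy, raises the barrier, counted from the separated molecules, by 1.1 kcal/mol. With the second model, going from the gas phase to the SMD (solvation model based on density) continuum model of acetonitrile at B3LYP-D3(BJ)/def2-SVP, in electronic energy, raises the barrier, counted from the separated molecules, by 1.4 kcal/mol. For the other solvent, going from the gas phase to a conductor-like polarizable continuum model of toluene at B3LYP-D3(BJ)/def2-SVP, in electronic energy, moves the barrier, counted from the separated molecules, by 0.6 kcal/mol: the two values count as about the same. With its second model, going from the gas phase to the SMD (solvation model based on density) continuum model of toluene at B3LYP-D3(BJ)/def2-SVP, in electronic energy, raises the barrier, counted from the separated molecules, by 1.8 kcal/mol.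

Where does the step lead? The geometry's own level has a reaction energy of -35.0 kcal/mol between the minima at the two ends of the path, in electronic energy at B3LYP-D3(BJ)/def2-SVP in the gas phase. The home level has a reaction energy of -44.2 kcal/mol between the minima at the two ends of the path, in electronic energy at ωB97M-V/def2-TZVP//B3LYP-D3(BJ)/def2-SVP in the gas phase.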